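Where on its path does the saddle point of this step lie, and does the step go with its class?

Start with the bonds that have to change: in `C[Si](C)(C)C[C:8]([N:6](C)[SiH3:4])=[O:1]>>C[Si](C)(C)C/[C:8](=[N:6]\C)[O:1][SiH3:4]`, Si4-O1 forms and Si4-N6 breaks. The step drawn here, read from left to right, is a 1,3-shift of a silyl group from nitrogen to oxygen.

Now read the two structures atom by atom. The molecule on the left is an amide with a silyl group on its nitrogen. N6 has three neighbours there: Si4, C8 and a methyl group. C8 carries O1 through a double bond and N6 through a single bond, and its third neighbour is a methylene carbon. O1 has C8 as its sole neighbour. Si4 bears three hydrogens beside its bond to N6.

Look next at the methylene carbon on C8. It carries a second silicon, which has no label and bears three methyl groups. The bonds of that silicon are drawn alike on the two sides of the arrow.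

The molecule on the right is a silyl imidate. Si4 stands on O1 there and keeps its three hydrogens. O1 has two neighbours, C8 and Si4. N6 also has two neighbours, C8 and its methyl group. In the drawing, N6-C8 rises to a double bond and C8-O1 drops to a single bond.

Now take stock of what stays. C8 keeps its three neighbours, the methyl group stays on N6, and the methylene carbon stays on C8. N6 and O1 are each joined to C8 on both sides of the arrow, so the silyl group travels between two atoms that share a neighbour.

Four labelled atoms take part, then: Si4, N6, C8 and O1. Around them, as drawn, Si4 bears hydrogens, N6 bears a methyl group, C8 bears the methylene carbon with its silicon, and O1 bears nothing beyond the atoms already named.

The path runs from the saddle point down to these two structures. How far have Si4-O1 and Si4-N6 come at that saddle point, and where does this step stand among its like?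

At B3LYP-D3(BJ)/def2-SVP in the gas phase: electronic energies, counted from the minimum at the reactant end of the path; a bond's progress is the share made of its change in Wiberg bond order between the path's two ends. This step's barrier is 12.4 kcal/mol and its reaction energy +5.7 kcal/mol. At the saddle point Si4-O1 measures 1.92 Å (bond order 0.47) and Si4-N6 measures 2.01 Å (bond order 0.47). At the saddle point the two forming and breaking bonds have come 53% of their way on the mean; its class, 162 steps computed alike, has a median of 52%, with eight of ten from 48% to 54%: this step lies at the upper edge of that span, within a point of its end. Halved at the median of their reaction energies, +4.6 kcal/mol, these steps show a median of 50% at the saddle points of the less uphill half and of 53% in the other half: 3 points apart, the less uphill half the less far along, but step by step the tie is weak (a correlation of +0.47 between reaction energy and progress; under +0.50): in this class the two halves do not part clearly; this step is of the more uphill half. Its class beside two others computed alike, in the order of their median reaction energies; each gives that median and the median of how far the bonds have come at the saddle points: 73 steps of the kind a 1,5-electrocyclisation of a C-vinyl nitrile ylide: -42.9 kcal/mol, 25%; 210 steps of the kind an electrocyclic ring opening of a cyclobutene: -9.5 kcal/mol, 45%; this step's own class, 162 steps: +4.6 kcal/mol, 52%. Eight of ten or more of the steps of this step's class keep within 4 points of its median; allow for as much on a next step of the class.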